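`CC(C)C[SiH2:1][CH2:8]/[CH:2]=[CH:7]/C`

An isobutyl group and two hydrogens sit on the silicon atom Si1 on both sides of the step drawn as `CC(C)C[SiH2:1][CH2:8]/[CH:2]=[CH:7]/C>>CC(C)C[SiH2:1][C@H:7](C)[CH:2]=[CH2:8]`. As drawn, from left to right, this step is a 1,3-silyl shift of an allylsilane. The reactant, `C/[CH:7]=[CH:2]/[CH2:8][SiH2:1]CC(C)C`, is a neutral open-chain silane with no formal charge on any atom. The fourth bond of Si1 goes to C8, a methylene carbon with two hydrogens. C8 is joined to C2, which bears one hydrogen, and C2 is joined by a double bond to C7, which bears one hydrogen and a methyl group. As drawn, this double bond is trans: C8 and the methyl group stand on opposite sides of it. The three carbons C8, C2 and C7 make up the allyl unit, with Si1 attached at its C8 end. The isobutyl group lies outside the atoms whose bonds change, and its branching carbon stands two bonds from Si1. Four bonds change in the step. Si1-C7 forms. Si1-C8 breaks. C2-C7 drops to a single bond, and C8-C2 rises to a double bond. Si1 has four bonds on both sides, and the change there is one of carbon partner. The product, `[CH2:8]=[CH:2][C@@H:7](C)[SiH2:1]CC(C)C`, has the new Si1-C7 bond and a terminal double bond between C2 and C8. C7 now bears Si1, a methyl group, one hydrogen and C2, which makes it a stereocentre, drawn as one of its two mirror forms. C8 now bears two hydrogens and has no bond to silicon. Counted from the reactant at its lowest located minimum; in this class one molecule passes through the saddle point; all at B3LYP-D3(BJ)/def2-SVP in the gas phase, the geometries and harmonic frequencies too. Added here is the change in zero-point energy, the energy that a molecule's vibrations keep even at absolute zero. In electronic energy 51.8 kcal/mol, with zero-point energy 51.0 kcal/mol: this reaction's correction comes to -0.8 kcal/mol. Four in five of 145 counted reactions of the class show a correction from -1.3 kcal/mol to -0.9 kcal/mol, median -1.1 kcal/mol. For a further reaction of the class: its electronic barrier less 1.1 kcal/mol, margin 0.2 kcal/mol: enough in at least four of five counted reactions. Here: 50.7 kcal/mol with the median correction, 51.0 kcal/mol by the calculation: 0.3 kcal/mol apart, outside the margin.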